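The reactant is an open chain: an allyl vinyl ether whose vinyl part carries a methyl group and whose allyl part ends in a tert-butoxy group.

`CC(C)(C)O/[CH:7]=[CH:2]/[CH2:1][O:9][C:3](C)=[CH2:8]>>CC(C)(C)O[C@@H:7]([CH2:8][C:3](C)=[O:9])[CH:2]=[CH2:1]`

As drawn, one carbon-carbon bond, C8-C7, forms and one carbon-oxygen bond, O9-C1, breaks. The product is a methyl ketone with a terminal vinyl group, and the tert-butoxy group sits on the new stereocentre. At the transition state the reacting atoms form a ring of six atoms in a boat shape.

Reactant end of the path, transition state, product end: in that order, the labelled atoms' IAO charges, at B3LYP-D3(BJ)/def2-SVP, in e: C8 -0.42, -0.38, -0.30; C3 0.23, 0.29, 0.39; O9 -0.34, -0.47, -0.41; C1 -0.04, -0.15, -0.29; C2 -0.22, -0.21, -0.14; C7 0.08, 0.13, 0.10.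

O9 is the ether oxygen between the methyl-bearing vinyl carbon and the allylic methylene group, and C1 is that methylene carbon. The calculation finds that on the way to the transition state O9 and C1 have become more negative by 0.13 e and 0.11 e: the two largest such shifts among the labelled atoms.

By the transition state about half of the shift in charge on the labelled atoms has taken place.

Once more in the order reactant end of the path, transition state, product end, the bonds that change have these Wiberg orders (IAO basis, at B3LYP-D3(BJ)/def2-SVP): C8-C7 0.00, 0.27, 0.97; O9-C1 0.92, 0.31, 0.01; C3-O9 1.07, 1.42, 1.87; C1-C2 1.03, 1.51, 1.97; C8-C3 1.81, 1.47, 0.97; C2-C7 1.82, 1.38, 1.00.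

C8 is the terminal methylene carbon of the vinyl ether, and C7 is the alkene carbon that bears the tert-butoxy group; in the reactant they lie at the two ends of the six-atom chain. In the computed bond orders, among the bonds that form or break the one furthest along at the transition state is O9-C1, which breaks, at 67% of its change in bond order; the one least far along is C8-C7, which forms, at 27%.

Over the bonds that form or break (C8-C7 and O9-C1), and not over those that only change their order, the synchronicity at the transition state comes to 0.58; at 1 all of them would have gone through the same share of their change in bond order.

O9 becomes the carbonyl oxygen of the ketone, and C1 becomes the terminal carbon of the new vinyl group.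

Reactant end of the path, transition state, product end: in that order, the sum of the Wiberg orders of the changing bonds that end at one atom: O9 (O9-C1 and C3-O9): 1.99, 1.73, 1.88, the transition state's the lowest of the three; C1 (O9-C1 and C1-C2): 1.95, 1.82, 1.98, the transition state's the lowest of the three.

For the passage through the boat-shaped ring that joins C8 to C7, the optimised structures yield a barrier in electronic energy above the reactant at its lowest located minimum at ωB97M-V/def2-TZVP//B3LYP-D3(BJ)/def2-SVP in the gas phase that comes to 33.1 kcal/mol.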